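`COC(=O)C[N+:6]([BH3-:3])=[CH2:7]`

A: One bond has to be made, H3-C7, and one has to be broken, B3-H3, in `COC(=O)C[N+:6]([BH3-:3])=[CH2:7]>>COC(=O)C[N:6]([BH2:3])[CH3:7]`.

A: As drawn, from left to right, this step is a hydride shift from boron to carbon in the Lewis adduct of a borane and an imine. The step starts from the Lewis adduct of the borane and the imine, and the B-N bond stays; the saddle point and the path are computed here for that adduct alone, in the gas phase.

B: Walk me through the left side as drawn.

A: N6 carries the positive formal charge and B3 the negative one. B3 holds H3 and two further hydrogens. N6 is joined to B3, to C7 by a double bond, and to a methylene carbon that leads on to the ester group. C7 is a methylene end.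

B: Now the right side.

A: N6 and B3 carry no formal charge there. C7 bears three hydrogens, the former H3 among them, and C7-N6 drops to a single bond. B3 keeps two hydrogens.

B: So H3 has to pass from B3 to C7. The ester group and its methylene carbon are drawn alike on both sides.

A: Let us fix terms for the path: unless something else is named, barriers are counted from the minimum at the reactant end of the path and given in electronic energy, in the gas phase, at B3LYP-D3(BJ)/def2-SVP. Also, by bond order is meant the Wiberg bond order in the IAO basis.

B: Start with H3, between C7 and B3. Where do these atoms stand at the opening of the stretch in which the bonds change?

A: At 1% of the stretch of the path in which the bonds change, the electronic energy at B3LYP-D3(BJ)/def2-SVP in the gas phase is 27.1 kcal/mol above the minimum at the reactant end of the path, with H3-C7 at 2.19 Å (bond order 0.03), B3-H3 at 1.24 Å (0.91).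

B: How high is the barrier of the step?

A: In the calculation the climb is a barrier that comes to 27.9 kcal/mol in electronic energy above the minimum at the reactant end of the path at B3LYP-D3(BJ)/def2-SVP in the gas phase. Beside it stands a barrier that comes to 26.1 kcal/mol in electronic energy above the minimum at the reactant end of the path at ωB97M-V/def2-TZVP//B3LYP-D3(BJ)/def2-SVP in the gas phase.

B: Where on the stretch does the transition state lie?

A: 14% of the stretch of the path in which the bonds change lies before the transition state.

B: How far have H3-C7 and B3-H3 come there, taken as a pair?

A: At the transition state the two forming and breaking bonds stand, on average, at 11% of their change in bond order; under 40% counts as early and over 60% as late, so it is early; the per cent of the stretch measures something else, the place on the way. The path runs in one stage.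

B: Look at H3-C7 and B3-H3 beyond the transition state. What do they show?

A: At 76% of the stretch of the path in which the bonds change, the electronic energy at B3LYP-D3(BJ)/def2-SVP in the gas phase is 6.1 kcal/mol above the minimum at the reactant end of the path, with H3-C7 at 1.14 Å (bond order 0.79), B3-H3 at 1.74 Å (0.12). The path goes on beyond the point at 76% of that stretch: the energy there is still 37.9 kcal/mol above the minimum at the product end of the path. The step has a -31.8 kcal/mol reaction energy in electronic energy between the minima at the two ends of the path at B3LYP-D3(BJ)/def2-SVP in the gas phase.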